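A: The forecaster saw the structures, the bonds that change, the level and the medium, and it saw no number of the calculation. The step in front of it was `C[C:8](C/[C:3](N)=[C:1](\C)N)=[O:4]>>C[C:8]12C[C:3]1(N)[C:1](C)(N)[O:4]2`.

B: What can anyone read off that drawing?

A: C8 is the ketone carbon and carries O4, a methyl group and a methylene. That methylene links C8 to C3. C3 and C1 are the two ends of the carbon-carbon double bond, and each carries an amino group. C1 carries a methyl group as well.

B: And the product?

A: The drawn product holds a three-membered ring fused to a four-membered ring with one oxygen in it. C3-C8 and C1-O4 are the new bonds, and C3-C1 and C8-O4 each drop to a single bond.

B: What did the forecaster make of the two new bonds?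

A: The forecaster reasoned that C3 would be the nucleophilic end and C8 the electrophile. It expected C3-C8 to be well formed at the transition state, and it expected C1-O4 to be still long there.

B: And the position of the transition state on the path?

A: The forecaster reasoned that making both rings in one step would push the transition state toward the product side. It concluded that the transition state would be late. It reasoned that the same two rings would decide the barrier, and it guessed one figure for the barrier and one for each new bond.

B: Then to the calculation. How high is the climb?

A: The level is ωB97M-V/def2-TZVP//B3LYP-D3(BJ)/def2-SVP in the gas phase and the energies are given in electronic energy, unless something else is named; a barrier is counted from the minimum at the reactant end of the path. For this step the calculation arrives at a barrier in electronic energy above the minimum at the reactant end of the path at ωB97M-V/def2-TZVP//B3LYP-D3(BJ)/def2-SVP in the gas phase that comes to 52.5 kcal/mol. The blind forecast of 40.0 kcal/mol for the barrier in electronic energy above the minimum at the reactant end of the path at ωB97M-V/def2-TZVP//B3LYP-D3(BJ)/def2-SVP in the gas phase lies 12.5 kcal/mol under the calculated value. The same path carries a 28.6 kcal/mol reaction energy in electronic energy between the minima at the two ends of the path at ωB97M-V/def2-TZVP//B3LYP-D3(BJ)/def2-SVP in the gas phase.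

B: What does the saddle point look like?

A: It is a true saddle, with a single imaginary frequency of 662i cm-1. The optimised structure has C3-C8 at 1.62 Å at the transition state. The forecast of 1.75 Å for C3-C8 is 0.13 Å longer than the calculated value and counts as a hit. On the other new bond it has C1-O4 at 2.22 Å. The forecast of 2.00 Å for C1-O4 is 0.22 Å shorter than the calculated value. For comparison, the product end of the path has C3-C8 at 1.50 Å at the product end of the path and C1-O4 at 1.49 Å.

B: How do the atoms share the motion across the saddle?

A: In that motion, C3-C8 makes up 47% of the stretching of the two forming bonds in the imaginary mode, and C1-O4 makes up 53% of the stretching of the two forming bonds in the imaginary mode.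

B: And the charges on the oxygen and on C1?

A: By bond order is meant the Wiberg bond order in the IAO basis, by charge the IAO charge, at B3LYP-D3(BJ)/def2-SVP. The path opens with O4 with a charge of -0.42 e at the reactant end of the path and reaches O4 with a charge of -0.71 e at the transition state. At the other end of that new bond it opens with C1 with a charge of 0.10 e at the reactant end of the path and reaches C1 with a charge of 0.32 e at the transition state.

B: How far have the four bonds come?

A: The new pair shows C3-C8 with a bond order of 0.69 and C1-O4 with a bond order of 0.18. The old pair shows C3-C1 with a bond order of 1.03 and C8-O4 with a bond order of 1.20.

B: Put that on a scale from reactant to product.

A: C3-C8 has made 75% of its change in bond order, and C1-O4 has made 20% of its change in bond order. On average the two forming bonds stand at 48% of their change in bond order. The blind forecast that the transition state would be late does not hold: the transition state is central.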